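`O=C(C[NH:5][CH:1]=O)[C:3]#[N:2]>>O=C1C[NH:5]/[C:3]1=[N:2]\[CH:1]=O` The open chain carries an acyl cyanide at one end and a formamide at the other, joined through a methylene group; the product is a four-membered ring with a ring ketone and an exocyclic N-formyl imine. N5-C3 forms, C1-N2 forms, and N5-C1 breaks, while C3-N2 drops to a double bond.

The IAO charges on the labelled atoms, at B3LYP-D3(BJ)/def2-SVP, in e, each at the reactant end of the path, at the transition state and at the product end: C3 0.07, 0.12, 0.23; N2 -0.15, -0.35, -0.38; C1 0.32, 0.34, 0.32; N5 -0.34, -0.30, -0.28. N2 is the nitrogen of the cyano group in the chain and the imine nitrogen that bears the formyl group in the product, and among the labelled atoms N2 has become more negative by 0.20 e on the way to the transition state, more than any other. By the transition state the larger part of the shift in charge on the labelled atoms has taken place.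

Once more in the order reactant end of the path, transition state, product end, the bonds that change have these Wiberg orders (IAO basis, at B3LYP-D3(BJ)/def2-SVP): N5-C3 0.00, 0.71, 1.27; C1-N2 0.00, 0.39, 1.14; N5-C1 1.19, 0.59, 0.03; C3-N2 2.87, 2.08, 1.58. N5 is the amide nitrogen next to the methylene group, C3 the cyano carbon attached to the ketone, and C1 the formyl carbon that leaves N5 for N2; in the calculation, among the bonds that form or break the one furthest along at the transition state is N5-C3, which forms, at 56% of its change in bond order; the one least far along is C1-N2, which forms, at 34%. Over the bonds that form or break (N5-C3, C1-N2 and N5-C1), and not over those that only change their order, the synchronicity at the transition state comes to 0.86; at 1 all of them would have gone through the same share of their change in bond order. The Wiberg orders of an atom's own changing bonds, summed at the reactant end of the path, then at the transition state, then at the product end: N2 (C1-N2 and C3-N2): 2.87, 2.47, 2.72, with its lowest value at the transition state.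

The reacting atoms N5, C3, N2 and C1 form a ring of four atoms at the transition state, and the transfer of the formyl group across it comes out with a 77.4 kcal/mol barrier in electronic energy above the minimum at the reactant end of the path at ωB97M-V/def2-TZVP//B3LYP-D3(BJ)/def2-SVP in the gas phase.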